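`CC(=O)[C@H:8]1[CH:1]=[CH:7][CH2:5][C:9](=O)[O:4]1`

C5-C9 and C8-O4 are the two bonds that have to break in `CC(=O)[C@H:8]1[CH:1]=[CH:7][CH2:5][C:9](=O)[O:4]1>>CC(=O)/[CH:8]=[CH:1]/[CH:7]=[CH2:5].O=[C:9]=[O:4]`. As drawn, from left to right, this step is a retro-hetero-Diels-Alder loss of carbon dioxide from a 3,6-dihydro-2-pyranone to a diene. The reactant is a six-membered ring. Read around it, C8 is joined to O4 and to C1, C1 to C7 by the ring double bond, C7 to C5, C5 to C9, and C9 back to O4. The acetyl group stands on C8, and C9 carries a carbonyl oxygen.

Breaking C5-C9 and C8-O4 parts the ring into two fragments. One is the chain of four carbons C8, C1, C7 and C5; the other is C9 with its two oxygens, O4 among them. Four further bonds then have to change their order. C1-C8 rises to a double bond. C5-C7 rises to a double bond. C7-C1 drops to a single bond. O4-C9 rises to a double bond. C5, a ring methylene in the reactant, becomes the methylene end of the diene, and the acetyl group stays on C8.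

That leaves four things open. How high is the climb to the transition state? Where along the path does it lie? Do C5-C9 and C8-O4 change together, or one after the other? And in how many stages does the path run?

For the heights along the way, unless something else is named, an energy here is an electronic energy at B3LYP-D3(BJ)/def2-SVP in the gas phase, and a barrier is counted from the minimum at the reactant end of the path. For the two ring bonds, bond orders are Wiberg bond orders in the IAO basis.

What stands at the two ring bonds on the climb? At 4% of the stretch of the path in which the bonds change the electronic energy at B3LYP-D3(BJ)/def2-SVP in the gas phase is 13.8 kcal/mol above the minimum at the reactant end of the path, with C5-C9 at 1.52 Å (bond order 0.95), C8-O4 at 1.64 Å (0.82).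

The next place to look is the top of the climb, and the question there is where it lies. The transition state comes at 52% of the stretch of the path in which the bonds change, and judged by how far the bond changes have come, the transition state is central. At the transition state, the acetyl carbonyl group is s-cis to the forming C1-C8 double bond.

How high is that top? The calculation gives a 37.6 kcal/mol barrier in electronic energy above the minimum at the reactant end of the path at B3LYP-D3(BJ)/def2-SVP in the gas phase. Right beside it stands a 44.7 kcal/mol barrier in electronic energy above the minimum at the reactant end of the path at ωB97M-V/def2-TZVP//B3LYP-D3(BJ)/def2-SVP in the gas phase.

Now the two ring bonds again, and the sequence in which they go. Along the path C8-O4 changes before C5-C9. Each of the two has its own place on the stretch. C8-O4 is half changed at 40% of the stretch of the path in which the bonds change, and C5-C9 is half changed at 61% of that stretch. What of the transition state itself? At the transition state, C8-O4 is further along than C5-C9.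

How many stages does that make for the path as a whole? The path runs in one stage.

Past the transition state, look again at the two ring bonds and at the height: at 74% of the stretch of the path in which the bonds change the electronic energy at B3LYP-D3(BJ)/def2-SVP in the gas phase is 30.1 kcal/mol above the minimum at the reactant end of the path, with C5-C9 at 2.03 Å (bond order 0.29), C8-O4 at 2.33 Å (0.08). The point at 74% of that stretch is not the path's end: its energy stands 34.4 kcal/mol above the minimum at the product end of the path. The step comes out with a -4.3 kcal/mol reaction energy in electronic energy between the minima at the two ends of the path at B3LYP-D3(BJ)/def2-SVP in the gas phase.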